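Let us put the step on the board: `COc1ccc(COc2ccc([C@@H](C=C(C)C)C[C@](OCC(F)(F)F)([O-:3])[NH+:9]3CCCC3)cc2)cc1.c1cc[nH:1][c:8](=[O:7])c1>>COc1ccc(COc2ccc([C@@H](C=C(C)C)C[C@](OCC(F)(F)F)([OH:3])[N:9]3CCCC3)cc2)cc1.c1cc[n:1][c:8]([OH:7])c1`.

On the left of the arrow, O3 carries a formal negative charge and is bonded to a tetrahedral carbon. That carbon has three further substituents: the trifluoroethoxy group, a methylene that links to the rest of the substrate, and N9. N9 is a ring nitrogen with a formal positive charge, and it holds H9. So the two charged atoms stand on the same carbon. In the pyridone, N1 holds H1 and is bonded to C8, and C8 bears O7 as a carbonyl oxygen. Thus the acidic-looking hydrogen and the carbonyl oxygen of the pyridone are separated by one carbon, C8.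

The change drawn is a proton relay via 2-pyridone that turns a zwitterionic tetrahedral adduct into the neutral one.

Reading across the arrow, two bonds form, O3-H1 and H9-O7, and two break, N9-H9 and N1-H1. In the product O7-C8 drops to a single bond, and O3 and N9 carry no formal charge.

What do the four bonds to hydrogen look like at the saddle point? Which hydrogen stands nearer its new oxygen? Which one has moved away from its nitrogen? We write down the reference values on the left: the computation finds an N9-H9 distance of 1.04 Å at the path's start and N1-H1 at 1.05 Å at the start of the path. Among the two breaking bonds, N1-H1 at the saddle point, 1.34 Å, is longer than N9-H9, 1.10 Å. Among the two forming bonds, H9-O7 at the saddle, 1.47 Å, is longer than O3-H1, 1.16 Å. For comparison, we add O3-H1 at 0.99 Å at the end of the path and H9-O7 at 1.01 Å at the end of the path.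

Lengths are one view of the saddle point, and we want a second one; the Wiberg bond orders were computed with GFN2-xTB. What do the same four bonds show, and what does the carbonyl bond of the pyridone show? The forming pair has a bond order of 0.50 for O3-H1 at the transition state and a bond order of 0.20 for H9-O7. The breaking pair has a bond order of 0.69 for N9-H9 and a bond order of 0.36 for N1-H1. The carbonyl bond comes in with a bond order of 1.38 for O7-C8.

Now the energy: how high is the barrier, and where does the step finish? Gas-phase electronic energy is meant, measured from the path's first minimum, unless noted; at the start of the path the molecules lie together as a single complex. Both energies and geometries were obtained with OrbMol v2 (a neural network potential). For this proton relay we write a barrier of 4.8 kcal/mol. The step closes with a -0.5 kcal/mol reaction energy between the path's two minima, with the products still together as one complex. One initial conformer lies behind the barrier. The potential was built to copy ωB97M-V/def2-TZVPD. The energy of the saddle point was lowered by three tenths of a kcal/mol, a correction fitted to DFT on like steps.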